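The groups on and next to the reacting atoms can be read from the reaction as drawn: `O=C(c1cccc([C:2]#[N+:9][S-:6])c1)C(F)(F)F.CO[CH:3]=[CH2:4]>>CO[C@H:3]1[S:6][N:9]=[C:2](c2cccc(C(=O)C(F)(F)F)c2)[CH2:4]1`. As drawn, from left to right, this step is a 1,3-dipolar cycloaddition of a nitrile sulfide to an alkene. Two molecules stand on the left. The nitrile sulfide is a chain of three atoms, C2, N9 and S6, with a triple bond C2-N9, a formal positive charge on N9 and a formal negative charge on S6. C2 carries a benzene ring, and that ring bears a trifluoroacetyl group meta to C2: a ketone whose carbonyl carbon is bonded to a trifluoromethyl group. The alkene partner is methyl vinyl ether, in which C3 bears the methoxy oxygen and one hydrogen, and C4 is a methylene end with two hydrogens. One molecule stands on the right, a dihydroisothiazole. Its five-membered ring holds one sulfur, one nitrogen and three carbons. Two bonds form: C2-C4 joins the carbon bearing the benzene ring to the methylene end of the alkene, and S6-C3 joins the sulfur to the carbon bearing the methoxy group. No bond is gone between any pair of atoms. C4-C3 drops to a single bond, and C2-N9 is drawn double on the product side. The formal charges on N9 and S6 are absent from the product as drawn. C3 is a stereocentre, carrying the methoxy oxygen, S6, C4 and one hydrogen, and it is drawn with one configuration. All energies are electronic energies in the gas phase; both levels are run on one set of geometries, from B3LYP-D3(BJ)/def2-SVP; each reaction energy is taken between the separate, relaxed molecules of the two sides. This step's reaction energy is -45.0 kcal/mol at B3LYP-D3(BJ)/def2-SVP and -53.1 kcal/mol at ωB97M-V/def2-TZVP: the reaction energy shifts by -8.1 kcal/mol. Within the class, over 792 counted steps, the same change of level shifts the reaction energy by -7.6 kcal/mol in the median, by -9.4 kcal/mol to -6.3 kcal/mol in eight of ten; this step, one of those counted, lies inside that span. For a further step in this class, take 7.6 kcal/mol off the value at B3LYP-D3(BJ)/def2-SVP, and the result estimates its reaction energy at ωB97M-V/def2-TZVP, usually to within 1.8 kcal/mol, as far as that span reaches from the median; what the margin covers is the shift's spread among the counted steps, not the error of either level. This step by the rule: -45.0 kcal/mol less 7.6 kcal/mol comes to -52.6 kcal/mol; the calculation at ωB97M-V/def2-TZVP has -53.1 kcal/mol; 0.5 kcal/mol apart, inside the margin.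

How often such an estimate holds was counted on some computed cases of the class; for further cases it may hold less often.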